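At the reactant end of the path, before any bond has started to change, there is one neutral molecule, a five-membered ring with an aryl group attached: `O=[c:6]1[o:1][c:8](-c2ccc(OC(F)(F)F)cc2)[n:9][s:3]1`. The reaction as drawn is `O=[c:6]1[o:1][c:8](-c2ccc(OC(F)(F)F)cc2)[n:9][s:3]1>>O=[C:6]=[O:1].FC(F)(F)Oc1ccc([C:8]#[N+:9][S-:3])cc1`. The step drawn here, read from left to right, is a loss of carbon dioxide from a 1,3,4-oxathiazol-2-one to a nitrile sulfide.

Read round the ring, the atoms run C6, O1, C8, N9, S3, and S3 is bonded back to C6. The ring thus holds two carbons and three different heteroatoms. C6 is the carbonyl carbon: it carries an exocyclic oxygen and has O1 and S3 as its ring neighbours. C8 has O1 and N9 as its ring neighbours and bears the aryl group, directly on a reacting atom. That group is a phenyl ring with a trifluoromethoxy group para to the ring carbon attached to C8. O1, N9 and S3 carry no substituent. C6 and C8 are the only two ring atoms with a group outside the ring.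

Two bonds break, and both are bonds of the ring. C8-O1 breaks, and S3-C6 breaks. These two cuts divide the ring into two pieces: one holds C6 and O1 with the exocyclic oxygen, the other holds C8, N9 and S3 with the aryl group. In the first piece, C6-O1 rises to a double bond. The exocyclic carbon-oxygen bond is drawn double on both sides, so C6 ends with two double bonds to oxygen, and this piece is the carbon dioxide, `O=[C:6]=[O:1]`. The second piece is the nitrile sulfide, `FC(F)(F)Oc1ccc([C:8]#[N+:9][S-:3])cc1`. In it, the ring's double bond between C8 and N9 appears as a triple bond. N9 stays bonded to S3 and now bears a formal positive charge, while S3 bears a formal negative charge. C8 keeps the aryl group, and the trifluoromethoxy group stays at its para position, so the open chain runs from the phenyl ring through C8 and N9 to S3. How far a bond has come means the share that it has made of its change in Wiberg bond order between the path's two ends; energies are electronic, at B3LYP-D3(BJ)/def2-SVP, in the gas phase, counted from the minimum at the reactant end of the path. 34.4 kcal/mol up to the saddle point, +8.9 kcal/mol from end to end of the path. The saddle point has C8-O1 at 2.05 Å (bond order 0.27) and S3-C6 at 2.21 Å (bond order 0.52). 62%: so far, on the mean, the two breaking bonds have come at the saddle point; over 44 steps of the class, computed alike, the median is 62%, and the middle eight tenths run from 61% to 63%: this step lies at that median. These steps split at their median reaction energy, +8.6 kcal/mol: the less uphill half has its saddle points at a median of 62%, the other half at 62%: within a point of each other: in this class the two halves do not part; this step is of the more uphill half. The 87 classes computed alike, cut in three by their median reaction energies: in the most downhill third (-107.9 kcal/mol to -31.5 kcal/mol) the classes' saddle points lie at a median of 27%, in the middle third at 39%, in the third at the uphill end (-9.5 kcal/mol to +39.7 kcal/mol) at 51%; this step's class, at +8.6 kcal/mol, is of the last third; for related steps textbooks know this direction, the more downhill the earlier the saddle point, as the Hammond postulate. Over the steps of this step's class the bond in C8-O1's place is the further along at the saddle point in 100 of every 100, the one in S3-C6's place in 0; in 0 the two are level or no call can be made; in this step C8-O1 is the further along. Eight of ten or more of the steps of this step's class keep within one point of its median; allow for as much on a next step of the class. With the geometries unchanged, a better level, ωB97M-V/def2-TZVP, gives this step a barrier of 42.1 kcal/mol and a reaction energy of +17.9 kcal/mol. At ωB97M-V/def2-TZVP the median reaction energy for this step's class would be about +18 kcal/mol in place of +8.6 kcal/mol.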